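The bonds to be broken in `C[C@H:3]1[CH:5]=[C:2](c2ccco2)[CH2:8][N:4]=[N:1]1>>C/[CH:3]=[CH:5]/[C:2](c1ccco1)=[CH2:8].[N:4]#[N:1]` are C3-N1 and C8-N4; no pair of atoms that stands unbonded on the left is bonded on the right.

As drawn, from left to right, this step is a retro-Diels-Alder loss of dinitrogen from a 3,6-dihydropyridazine to a diene.

What is the molecule on the left? It is a six-membered ring of four carbons and two adjacent nitrogens, with one nitrogen-nitrogen double bond and one carbon-carbon double bond.

What sits on the ring atoms? N1 is joined to C3, a stereocentre as drawn, which carries a methyl group and one hydrogen. C5 carries one hydrogen and is double-bonded to C2, and C2 carries a furan ring through the furan carbon next to oxygen. C8 is a methylene group joined to N4.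

What stands on the right? There are two molecules. One is dinitrogen, in which the N4-N1 double bond rises to a triple bond. The other is the diene, a five-carbon chain running from the methyl carbon through C3, C5 and C2 to C8.

Which bonds of that chain change? C3-C5 rises to a double bond, drawn trans. C2-C8 rises to a double bond, with C8 as a methylene end. C5-C2 drops to a single bond.

Reaction energies are differences between the separate, relaxed molecules of the two sides; electronic energies in the gas phase are used throughout; one set of geometries, optimised at B3LYP-D3(BJ)/def2-SVP, serves both levels. At B3LYP-D3(BJ)/def2-SVP this step's reaction energy is -28.6 kcal/mol; at ωB97M-V/def2-TZVP it is -33.6 kcal/mol; the shift is -5.0 kcal/mol. Within the class, over 345 counted steps, the same change of level shifts the reaction energy by -5.0 kcal/mol in the median, by -6.5 kcal/mol to -3.4 kcal/mol in eight of ten; this step is among those counted and lies inside that span. As to a further step of the class, the class's rule gives its reaction energy at ωB97M-V/def2-TZVP as the one at B3LYP-D3(BJ)/def2-SVP less 5.0 kcal/mol, give or take 1.6 kcal/mol (how far the span above reaches from its median); it is the shift's spread that the margin measures: how near either level comes to the true value is another matter. Worked on this step, -28.6 kcal/mol less 5.0 kcal/mol makes -33.6 kcal/mol: the value at ωB97M-V/def2-TZVP, to the tenth.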